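`C[S:8]C.C1CC1[CH2:5][Br:4]`

What is the barrier of this step, and how does its number depend on the kind of energy, the level of theory and the medium?

Start with the structures. S8 of the sulfide carries two methyl groups and no charge. C5 is a methylene carbon that carries Br4 and a cyclopropane ring. That ring has three carbons, and the bromide has no other substituent. The step as drawn is `C[S:8]C.C1CC1[CH2:5][Br:4]>>C[S+:8](C)[CH2:5]C1CC1.[Br-:4]`. Two bonds change: S8-C5 forms and C5-Br4 breaks. On the right, S8 bears a positive charge and three carbons, and Br4 stands alone as an anion.

As drawn, from left to right, this step is a bimolecular alkylation of a sulfide by an alkyl halide to a sulfonium salt.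

From the structures one would expect sulfur to attack C5 from the side opposite Br4. The forecaster judged the cyclopropyl group small enough to leave that approach open. It reasoned that sulfur would act as a moderately good nucleophile and bromide as a good leaving group. The forecaster expected a barrier typical of displacing a primary bromide with a neutral sulfide in a polar medium. For the overall energy, the forecaster argued that two neutral molecules would become a cation and an anion, and that the continuum would stabilise both ions. It thought the new sulfur-carbon bond would be somewhat weaker than the carbon-bromine bond lost. It concluded that ion solvation would bring the products slightly below the separated reactants.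

All the barriers that now come belong to one saddle point; they differ in what is counted. Barriers are counted from the separated molecules; unless something else is named they are given in electronic energy, in a conductor-like polarizable continuum model of acetonitrile, at ωB97M-V/def2-TZVP//B3LYP-D3(BJ)/ma-def2-SVP (with p functions on hydrogen); the geometries were optimised in that medium too. On that footing the calculation finds a barrier of 15.6 kcal/mol in electronic energy above the separated molecules at ωB97M-V/def2-TZVP//B3LYP-D3(BJ)/ma-def2-SVP (with p functions on hydrogen) in a conductor-like polarizable continuum model of acetonitrile. The blind forecast of 22.0 kcal/mol for the barrier in electronic energy above the separated molecules at ωB97M-V/def2-TZVP//B3LYP-D3(BJ)/ma-def2-SVP (with p functions on hydrogen) in a conductor-like polarizable continuum model of acetonitrile lies 6.4 kcal/mol over the calculated value.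

Now the kind of energy, one step at a time. The zero-point term brings a barrier of 15.6 kcal/mol in electronic energy with zero-point energy above the separated molecules at ωB97M-V/def2-TZVP//B3LYP-D3(BJ)/ma-def2-SVP (with p functions on hydrogen) in a conductor-like polarizable continuum model of acetonitrile. Enthalpy comes next, with a barrier of 15.9 kcal/mol in enthalpy above the separated molecules at ωB97M-V/def2-TZVP//B3LYP-D3(BJ)/ma-def2-SVP (with p functions on hydrogen) in a conductor-like polarizable continuum model of acetonitrile. For free energy, the harmonic treatment yields a barrier of 25.8 kcal/mol in free energy (harmonic, 1 atm) above the separated molecules at ωB97M-V/def2-TZVP//B3LYP-D3(BJ)/ma-def2-SVP (with p functions on hydrogen) in a conductor-like polarizable continuum model of acetonitrile. The treatment of low modes enters next, with a barrier of 26.8 kcal/mol in free energy (low modes after Grimme, 1 atm) above the separated molecules at ωB97M-V/def2-TZVP//B3LYP-D3(BJ)/ma-def2-SVP (with p functions on hydrogen) in a conductor-like polarizable continuum model of acetonitrile.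

The standard state of a free energy is the agreed concentration or pressure of each species to which that free energy refers. Changing it, the harmonic treatment has a barrier of 23.9 kcal/mol in free energy (harmonic, 1 M) above the separated molecules at ωB97M-V/def2-TZVP//B3LYP-D3(BJ)/ma-def2-SVP (with p functions on hydrogen) in a conductor-like polarizable continuum model of acetonitrile. The low-mode treatment, on the same footing, has a barrier of 24.9 kcal/mol in free energy (low modes after Grimme, 1 M) above the separated molecules at ωB97M-V/def2-TZVP//B3LYP-D3(BJ)/ma-def2-SVP (with p functions on hydrogen) in a conductor-like polarizable continuum model of acetonitrile.

The level of theory is the next thing to vary, on unchanged geometries. The barrier in electronic energy above the separated molecules in a conductor-like polarizable continuum model of acetonitrile, always with the saddle point and the minima on both sides as optimised at B3LYP-D3(BJ)/ma-def2-SVP (with p functions on hydrogen), comes to 8.4 kcal/mol at B3LYP-D3(BJ)/ma-def2-SVP (with p functions on hydrogen), 9.0 kcal/mol at B3LYP-D3(BJ)/def2-TZVP, 15.6 kcal/mol at M06-2X/def2-TZVP and 15.6 kcal/mol at ωB97M-V/def2-TZVP.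

The medium is the last variation. For the first continuum, going from the gas phase to a conductor-like polarizable continuum model of dichloromethane at B3LYP-D3(BJ)/ma-def2-SVP (with p functions on hydrogen), both on the geometries optimised in a conductor-like polarizable continuum model of acetonitrile, in electronic energy, lowers the barrier, counted from the separated molecules, by 9.3 kcal/mol. In the same comparison, going from the gas phase to a conductor-like polarizable continuum model of acetonitrile at B3LYP-D3(BJ)/ma-def2-SVP (with p functions on hydrogen), both on the geometries optimised in a conductor-like polarizable continuum model of acetonitrile, in electronic energy, lowers the barrier, counted from the separated molecules, by 10.6 kcal/mol. For the third continuum, going from the gas phase to a conductor-like polarizable continuum model of water at B3LYP-D3(BJ)/ma-def2-SVP (with p functions on hydrogen), both on the geometries optimised in a conductor-like polarizable continuum model of acetonitrile, in electronic energy, lowers the barrier, counted from the separated molecules, by 10.8 kcal/mol.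

What remains is where the step leads. The path shows a -11.7 kcal/mol reaction energy in electronic energy between the minima at the two ends of the path at ωB97M-V/def2-TZVP//B3LYP-D3(BJ)/ma-def2-SVP (with p functions on hydrogen) in a conductor-like polarizable continuum model of acetonitrile. The path also shows a -11.2 kcal/mol reaction energy in electronic energy between the minima at the two ends of the path at B3LYP-D3(BJ)/ma-def2-SVP (with p functions on hydrogen) in a conductor-like polarizable continuum model of acetonitrile. The two sides have a -8.4 kcal/mol reaction energy in electronic energy between the separate, relaxed molecules of the two sides at ωB97M-V/def2-TZVP//B3LYP-D3(BJ)/ma-def2-SVP (with p functions on hydrogen) in a conductor-like polarizable continuum model of acetonitrile. The blind forecast of -4.0 kcal/mol for the reaction energy in electronic energy between the separate, relaxed molecules of the two sides at ωB97M-V/def2-TZVP//B3LYP-D3(BJ)/ma-def2-SVP (with p functions on hydrogen) in a conductor-like polarizable continuum model of acetonitrile lies 4.4 kcal/mol over the calculated value.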